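How high is the barrier for `[CH2:2]=[CH2:6].C[CH:8](N)[CH:1](N)O>>[CH3:6][CH3:2].C/[C:8](N)=[C:1](\N)O`, and what does its transition state look like?

On seeing these structures the forecaster thought of one cyclic transfer in which H1 would move from C1 to C6 and H8 would move from C8 to C2 at the same moment. Look at the drawing with that thought in mind. C1 carries an amino group, a hydroxyl group and H1, while C8 carries an amino group, a methyl group and H8. C1-H1 and C8-H8 break, and C6-H1 and C2-H8 form. The C1-C8 bond rises to a double bond, and the C6-C2 bond drops to a single bond.

The forecaster pictured a ring of six atoms for this step. The forecaster reasoned that such a transfer should be demanding because C1-H1 and C8-H8 would be largely broken while the new bonds to C6 and C2 would be only partly made. The forecaster expected some relief from the substituents. The amino and hydroxyl groups should stabilise the emerging double bond between C1 and C8. They should weaken the bonds to the departing hydrogens, and that would lower the climb. The forecaster judged the overall step to be close to thermoneutral. A balanced, synchronous transfer of that kind should have a central transition state. The forecaster inferred a value for the barrier from all this, and it inferred one length each for C6-H1 and C8-H8 at that point.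

Now let us go through the calculation, one question at a time. Start with who is who: partner A is `C[CH:8](N)[CH:1](N)O`, which bears C1, H8, H1 and C8, and partner B is `[CH2:2]=[CH2:6]`, which bears C2 and C6. The saddle point between them has a single imaginary frequency of 971i cm-1, and the path runs in one stage. In that mode, C1-H1 makes up 38% of the stretching of the four forming and breaking bonds in the imaginary mode, and C8-H8 makes up 15% of the stretching of the four forming and breaking bonds in the imaginary mode.

Take the bonds around the ring, beginning with the hydrogen that arrives at C6. For this bond the calculation has C6-H1 at 1.10 Å at the product end of the path and C6-H1 at 1.26 Å at the transition state. The forecast of 1.48 Å for C6-H1 came out 0.22 Å too long.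

Now the hydrogen that departs from C8. Here the optimised structure has C8-H8 at 1.10 Å at the reactant end of the path and C8-H8 at 1.22 Å at the transition state. The forecast of 1.40 Å for C8-H8 came out 0.18 Å too long. The other two bonds of the ring complete the geometry, with C1-H1 at 1.50 Å and C2-H8 at 1.65 Å.

How far has each bond come by the measure of bond order? The charges are IAO charges and the bond orders are of Wiberg's kind, in the IAO basis, at B3LYP-D3(BJ)/def2-SVP. Around H1 the transition state has C1-H1 with a bond order of 0.33 at the transition state and C6-H1 with a bond order of 0.60. Around H8 it has C8-H8 with a bond order of 0.66 and C2-H8 with a bond order of 0.27. Between the carbons stand C1-C8 with a bond order of 1.10 and C6-C2 with a bond order of 1.34. For the two bonds that break, at the transition state, C1-H1 is further along than C8-H8, and for the two that form, C6-H1 is further along than C2-H8 at the transition state. The forecaster's guess of a synchronous transfer therefore does not hold: H1 is ahead of H8. Across the whole ring, the four forming and breaking bonds have made 46% of their change in bond order on average at the transition state. The blind forecast that the transition state would be central holds: this is a central transition state.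

Which way does charge move between the partners? Partner A has given up 0.24 e of charge at the transition state, and partner B has taken up 0.24 e of charge at the transition state. Inside partner B, the calculation shows C2 with a charge of -0.28 e at the reactant end of the path and C2 with a charge of -0.42 e at the transition state. Beside that stand the frontier orbitals, with the HOMO of partner A at -6.5 eV at B3LYP-D3(BJ)/def2-SVP and the LUMO of partner B at 0.1 eV at B3LYP-D3(BJ)/def2-SVP. The gap from the HOMO of partner A to the LUMO of partner B at B3LYP-D3(BJ)/def2-SVP, 6.7 eV, is smaller than the gap from the HOMO of partner B to the LUMO of partner A at B3LYP-D3(BJ)/def2-SVP, 8.7 eV.

That leaves the energy, which is what you asked about. The level is ωB97M-V/def2-TZVP//B3LYP-D3(BJ)/def2-SVP in the gas phase and the energies are given in electronic energy, unless something else is named; a barrier is counted from the complex of the two partners. Let us split the climb into the cost of distorting each partner and the interaction between them. The electronic distortion energy of partner A at B3LYP-D3(BJ)/def2-SVP in the gas phase, 47.7 kcal/mol, is larger than that of partner B, 15.6 kcal/mol. The 47.7 kcal/mol of electronic energy to distort partner A, the 15.6 kcal/mol of electronic energy to distort partner B and the electronic interaction energy of -25.0 kcal/mol between them add up to the barrier of 38.3 kcal/mol in electronic energy above the separated molecules at B3LYP-D3(BJ)/def2-SVP in the gas phase.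

For the climb you asked about, the calculation arrives at a barrier in electronic energy above the complex of the two partners at ωB97M-V/def2-TZVP//B3LYP-D3(BJ)/def2-SVP in the gas phase that comes to 54.9 kcal/mol. The blind forecast of 49.0 kcal/mol for the barrier in electronic energy above the complex of the two partners at ωB97M-V/def2-TZVP//B3LYP-D3(BJ)/def2-SVP in the gas phase came out 5.9 kcal/mol too low.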